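`[O:7]=[CH2:3].[NH2:6][NH2:9]`

Six atoms carry every change in this step, and at the saddle point they stand in a ring: C3, O7, H9, N9, N6 and H6. The partners are `[O:7]=[CH2:3]` and `[NH2:6][NH2:9]`, and what comes out is `[CH3:3][OH:7]` beside `[H]/[N:6]=[N:9]\[H]`.

What has to happen, read from the structures alone? Each nitrogen gives up one hydrogen. H6-N6 breaks, and C3-H6 forms. H9-N9 breaks, and O7-H9 forms. C3-O7 drops to a single bond, and N9-N6 rises to a double bond. Two hydrogen atoms change sides, and the ring of reacting atoms passes them across.

Before any energy is quoted, a sceptic asks what the number refers to. Which level gave the geometry, in which medium, which kind of energy, and counted from where? For this text, energies are given in electronic energy at B3LYP-D3(BJ)/def2-SVP in the gas phase, unless something else is named, and a barrier is counted from the separated molecules. The saddle point and the minima on both sides were optimised there; every other level named below is a single point on those structures.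

How high is the barrier at the level of the geometry, and what do the other three levels make of it? The calculation gives a full row: on the geometries optimised at B3LYP-D3(BJ)/def2-SVP, the saddle point's and those of the minima on both sides, the barrier in electronic energy above the separated molecules in the gas phase comes to 31.5 kcal/mol at B3LYP/def2-SVP, 41.3 kcal/mol at M06-2X/def2-TZVP, 42.0 kcal/mol at ωB97M-V/def2-TZVP and 28.8 kcal/mol at B3LYP-D3(BJ)/def2-SVP.

A barrier says nothing about where the step ends, so the next thing to know is the energy of the products against the starting molecules. At the level of the geometry the calculation gives a reaction energy of 10.7 kcal/mol in electronic energy between the separate, relaxed molecules of the two sides at B3LYP-D3(BJ)/def2-SVP in the gas phase. With the same functional and basis set but another treatment it gives a reaction energy of 10.6 kcal/mol in electronic energy between the separate, relaxed molecules of the two sides at B3LYP/def2-SVP//B3LYP-D3(BJ)/def2-SVP in the gas phase. The next functional in the row yields a reaction energy of 9.7 kcal/mol in electronic energy between the separate, relaxed molecules of the two sides at M06-2X/def2-TZVP//B3LYP-D3(BJ)/def2-SVP in the gas phase. The remaining one yields a reaction energy of 10.0 kcal/mol in electronic energy between the separate, relaxed molecules of the two sides at ωB97M-V/def2-TZVP//B3LYP-D3(BJ)/def2-SVP in the gas phase.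

Now the question a reader of any quoted barrier must put: by how much does the number move when the level is exchanged? The levels are taken in the order used above, each against the level of the geometry. According to the calculation, going from B3LYP-D3(BJ)/def2-SVP to B3LYP/def2-SVP//B3LYP-D3(BJ)/def2-SVP, in electronic energy in the gas phase, raises the barrier, counted from the separated molecules, by 2.7 kcal/mol. For the second level, going from B3LYP-D3(BJ)/def2-SVP to M06-2X/def2-TZVP//B3LYP-D3(BJ)/def2-SVP, in electronic energy in the gas phase, raises the barrier, counted from the separated molecules, by 12.5 kcal/mol. For the third level, going from B3LYP-D3(BJ)/def2-SVP to ωB97M-V/def2-TZVP//B3LYP-D3(BJ)/def2-SVP, in electronic energy in the gas phase, raises the barrier, counted from the separated molecules, by 13.3 kcal/mol.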